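The forecaster's first thought, as I retell it, was that this should be a ring closure. I write the chain down to follow along: `CC=[C:4]=[N:6][N:7]=C(C)C`. C4 is doubly bonded to a carbon on one side and to N6 on the other. N6 is singly bonded to N7. N7 carries the double bond to the carbon with two methyl groups. The product is `C/C=[C:4]1[N:6]=[N+:7]\1[C-](C)C`. The ring in it has three members. As drawn, N7 bears a formal positive charge and the dimethyl carbon a formal negative one.

Now the reasoning. The forecaster pictured the lone pair of N7 attacking the middle carbon of the cumulated unit. It reasoned that a small ring with two nitrogen atoms and an exocyclic double bond would be costly to close. It reasoned, mistakenly, that the separated charges of the product would find no compensation, since the carbanion would have only methyl groups beside it; in fact that carbon is also bonded to the positive N7 and can share its negative charge with N6. The open chain was mistakenly thought to enjoy conjugation along its whole length; in fact the cumulated π bonds at C4 lie at right angles and are not conjugated with each other. The forecaster concluded that the product should lie high above the reactant. The transition state would then look like the product, with the chain bent and the new bond well developed. The forecaster expected the N7-C4 distance at that point to be somewhat longer than the final ring bond. The forecaster argued that the barrier should exceed the cost of the reaction itself, with a further penalty for the ring on top.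

I move on to the calculation. I take the geometry as my starting question. How close has N7 come to C4 at the saddle point? The optimised structure has N7-C4 measuring 1.65 Å at the transition state, and the ring bond ends with N7-C4 measuring 1.39 Å at the product end of the path. On that distance, the blind forecast of 1.80 Å for N7-C4 at the transition state came out 0.15 Å too long, which counts as a hit. The saddle point carries a single imaginary frequency of 495i cm-1, and the path runs in one stage.

Next I ask where the electrons are. A convention comes in here: charges are IAO charges and bond orders are Wiberg bond orders in the IAO basis, at B3LYP-D3(BJ)/def2-SVP. I find an N7-C4 bond order of 0.56 at the transition state beside an N6-C4 bond order of 1.47. I check the charges on the two atoms that join. N7 goes from -0.19 e on N7 at the reactant end of the path to -0.06 e on N7 at the transition state. C4 goes from 0.17 e on C4 at the reactant end of the path to 0.28 e on C4 at the transition state.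

How far along the path is all this? In the computed bond orders, N7-C4 has made 57% of its change in bond order. The blind forecast that the transition state would be late does not hold: the transition state is central.

Only the energies remain. For these, energies are given in electronic energy at ωB97M-V/def2-TZVP//B3LYP-D3(BJ)/def2-SVP in the gas phase, unless something else is named, and a barrier is counted from the minimum at the reactant end of the path. Closing the ring costs a 31.8 kcal/mol reaction energy in electronic energy between the minima at the two ends of the path at ωB97M-V/def2-TZVP//B3LYP-D3(BJ)/def2-SVP in the gas phase. The climb to the saddle point is a barrier in electronic energy above the minimum at the reactant end of the path at ωB97M-V/def2-TZVP//B3LYP-D3(BJ)/def2-SVP in the gas phase that comes to 43.9 kcal/mol. As for that height, the blind forecast of 46.0 kcal/mol for the barrier in electronic energy above the minimum at the reactant end of the path at ωB97M-V/def2-TZVP//B3LYP-D3(BJ)/def2-SVP in the gas phase came out 2.1 kcal/mol too high.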